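A: Here is the step, `CC(=O)[N-:3][N+:7](C)=[CH2:1].C[CH:9]=[CH2:6]>>CC(=O)[N:3]1[N:7](C)[CH2:1][CH2:6][C@H:9]1C`: which bonds have to be made and broken, and what barrier does the calculation give it?

B: The step drawn here, read from left to right, is a 1,3-dipolar cycloaddition of an azomethine imine to an alkene. Two new bonds have to be made: C1-C6 forms between the methylene carbon of the azomethine imine and the terminal carbon of the alkene, and N3-C9 forms between the negatively charged nitrogen and the inner carbon of the alkene. Nothing has to be broken outright: the double bond C1-N7 drops to a single bond, and the double bond C6-C9 drops to a single bond.

Now look at what sits at each of these atoms. In the azomethine imine, N7 carries the positive formal charge and has three neighbours: the carbon of a methyl group, the methylene carbon C1, and N3. N3 carries the negative formal charge, and besides N7 it bears an acetyl group, joined through the carbonyl carbon. C1 bears two hydrogens. The alkene is propene: C6 is its methylene end, with two hydrogens, and C9 bears one hydrogen and a methyl group. As drawn, the methyl-bearing carbon C9 meets N3, and the methylene end C6 meets C1. The transition state computed for this step is the exo one.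

The product has a new ring of five atoms, N3, N7, C1, C6 and C9, and it carries no formal charges. C9 is now a stereocentre, bearing its methyl group and one hydrogen in the configuration drawn.

Barriers from the separated molecules, in electronic energy, in the gas phase, on geometries optimised at B3LYP-D3(BJ)/def2-SVP. 0.0 kcal/mol: by so much this step's barrier moves from M06-2X/def2-TZVP, 11.2 kcal/mol, to ωB97M-V/def2-TZVP, 11.2 kcal/mol. That move has a median of -0.2 kcal/mol in its class (95 steps computed alike) and runs from -0.7 kcal/mol to +0.1 kcal/mol in eight of ten: this step lies inside that span. Between M06-2X/def2-TZVP and ωB97M-V/def2-TZVP the class's median move is small, -0.2 kcal/mol: on a next step of this class computed alike it is the allowance that counts: 0.5 kcal/mol around the barrier at M06-2X/def2-TZVP with the median added, as in eight of ten or more of these steps. For this step too the sum came within the allowance: 11.0 kcal/mol, 0.2 kcal/mol from its barrier at ωB97M-V/def2-TZVP; with nothing added the two barriers lie 0.0 kcal/mol apart; this step is one of the 95 steps counted.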